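What does it cost this open chain to bring its two ends together? I start from the drawing: `COc1ccccc1[C:1]#[N+:9][CH-:5][C:4](C#N)=[CH2:7]>>COc1ccccc1[C:1]1=[N:9][CH:5]=[C:4](C#N)[CH2:7]1`. As drawn, from left to right, this step is a 1,5-electrocyclisation of a C-vinyl nitrile ylide.

I read the left side atom by atom. C1 carries an aryl ring with an ortho methoxy group. C1 is drawn triply bonded to N9. N9 has a formal plus charge and C5 a formal minus charge. C5 is joined to C4. C4 carries the cyano group and a double bond to C7, a methylene end.

Now the right side. The product holds a five-membered ring. One bond forms: C1-C7. I fix the rest of the drawn changes next. C1-N9 is drawn triple on the left and double on the right. C5-C4 rises to a double bond. C4-C7 drops to a single bond. The formal charges are gone.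

That leaves me with open questions. How close are C1 and C7 at the saddle point? How far have the bonds along the chain moved by then? Does either end take up charge on the way in? I take them in turn.

Distance comes first. The optimised structure has C1-C7 measuring 2.45 Å at the transition state, and the ring closes with C1-C7 measuring 1.51 Å at the product end of the path.

Distance alone gives me no measure of progress, so I need bond orders: by bond order is meant the Wiberg bond order in the IAO basis, by charge the IAO charge, at B3LYP-D3(BJ)/def2-SVP. The new bond stands at the saddle point with C1-C7 with a bond order of 0.32 at the transition state. C1-C7 has covered 24% of the way to its product bond order.

I turn to the chain. There I find C5-C4 with a bond order of 1.26, C1-N9 with a bond order of 1.86 and C4-C7 with a bond order of 1.51.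

Now the charges, one reacting end at a time. At C1 I have a charge of -0.01 e on C1 at the reactant end of the path and a charge of 0.06 e on C1 at the transition state. At the methylene end I have a charge of -0.29 e on C7 at the reactant end of the path and a charge of -0.31 e on C7 at the transition state.

Where does this place the saddle point between the two ends of the path? The transition state is early. Is there any intermediate stage to reckon with? The path has a single stage.

I can now return to my opening question, and I fix the convention before I answer it: unless something else is named, an energy here is a free energy (harmonic, 1 M) at ωB97M-V/def2-TZVP on geometries from B3LYP-D3(BJ)/def2-SVP in the gas phase and a barrier is counted from the minimum at the reactant end of the path. The climb comes out as a barrier that comes to 11.4 kcal/mol above the minimum at the reactant end of the path, in free energy (harmonic, 1 M) at ωB97M-V/def2-TZVP//B3LYP-D3(BJ)/def2-SVP in the gas phase.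

One thing remains: where does the step end? The calculation places it at a -48.1 kcal/mol reaction energy between the minima at the two ends of the path, in free energy (harmonic, 1 M) at ωB97M-V/def2-TZVP//B3LYP-D3(BJ)/def2-SVP in the gas phase.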